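`COC[C:3]1=[CH:7][C:1](=O)[C@H:9]1Cl`

The reactant contains a four-membered ring of carbon atoms. In that ring C1 bears the carbonyl oxygen, C9 bears a chlorine and a hydrogen, C3 bears the methoxymethyl group, and C7 bears a hydrogen. The step as drawn is `COC[C:3]1=[CH:7][C:1](=O)[C@H:9]1Cl>>COC/[C:3]([CH:7]=[C:1]=O)=[CH:9]\Cl`. The step drawn here, read from left to right, is an electrocyclic ring opening of a cyclobutenone to a vinylketene. In the same step C1-C9 breaks, C1-C7 rises to a double bond, C3-C9 rises to a double bond, and C7-C3 drops to a single bond.

From the structures alone, the chlorine on C9 would be expected to rotate outward at the breaking bond. The forecaster reasoned that outward rotation of a lone-pair donor would be the favourable mode. The methoxymethyl group on C3 was thought to perturb the barrier only slightly. The forecaster expected a barrier below that of the unsubstituted ring. The forecaster reasoned that the vinylketene would be not greatly more stable than the ring, and it expected the step to run uphill.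

What remains is how high the saddle point stands. The level is ωB97M-V/def2-TZVP//B3LYP-D3(BJ)/def2-SVP in the gas phase and the energies are given in electronic energy, unless something else is named; a barrier is counted from the reactant at its lowest located minimum. The calculation gives a barrier of 25.4 kcal/mol in electronic energy above the reactant at its lowest located minimum at ωB97M-V/def2-TZVP//B3LYP-D3(BJ)/def2-SVP in the gas phase. The blind forecast of 26.0 kcal/mol for the barrier in electronic energy above the reactant at its lowest located minimum at ωB97M-V/def2-TZVP//B3LYP-D3(BJ)/def2-SVP in the gas phase lies 0.6 kcal/mol over the calculated value and counts as a hit.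

The same saddle point can be quoted in other kinds of energy. Next comes a barrier of 23.7 kcal/mol in electronic energy with zero-point energy above the reactant at its lowest located minimum at ωB97M-V/def2-TZVP//B3LYP-D3(BJ)/def2-SVP in the gas phase. The thermal step leads to a barrier of 23.7 kcal/mol in enthalpy above the reactant at its lowest located minimum at ωB97M-V/def2-TZVP//B3LYP-D3(BJ)/def2-SVP in the gas phase. The free energy of activation is the difference in free energy between the transition state and the reactant, at a stated temperature and standard state. The calculation reports a barrier of 23.7 kcal/mol in free energy (harmonic, 1 M) above the reactant at its lowest located minimum at ωB97M-V/def2-TZVP//B3LYP-D3(BJ)/def2-SVP in the gas phase. A second treatment of the vibrations yields a barrier of 23.7 kcal/mol in free energy (low modes after Grimme, 1 M) above the reactant at its lowest located minimum at ωB97M-V/def2-TZVP//B3LYP-D3(BJ)/def2-SVP in the gas phase.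

The geometries can also stay fixed while the method changes. On the geometries optimised at B3LYP-D3(BJ)/def2-SVP, the saddle point's and those of the minima on both sides, the barrier in electronic energy above the reactant at its lowest located minimum in the gas phase comes to 21.9 kcal/mol at B3LYP-D3(BJ)/def2-SVP, 23.3 kcal/mol at B3LYP/6-31G(d), 22.7 kcal/mol at B3LYP-D3(BJ)/6-31G(d), 25.2 kcal/mol at M06-2X/6-311+G(d,p) and 25.4 kcal/mol at ωB97M-V/def2-TZVP. Going from B3LYP-D3(BJ)/def2-SVP to M06-2X/6-311+G(d,p)//B3LYP-D3(BJ)/def2-SVP, in electronic energy in the gas phase, raises the barrier, counted from the reactant at its lowest located minimum, by 3.3 kcal/mol.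

Continuum media come last. For the first solvent, going from the gas phase to the SMD (solvation model based on density) continuum model of toluene at B3LYP-D3(BJ)/def2-SVP, in electronic energy, raises the barrier, counted from the reactant at its lowest located minimum, by 1.8 kcal/mol. The second solvent brings a shift of its own: going from the gas phase to the SMD (solvation model based on density) continuum model of acetonitrile at B3LYP-D3(BJ)/def2-SVP, in electronic energy, raises the barrier, counted from the reactant at its lowest located minimum, by 2.8 kcal/mol.

The last question is where the step leads. The step has a reaction energy in electronic energy between the minima at the two ends of the path at ωB97M-V/def2-TZVP//B3LYP-D3(BJ)/def2-SVP in the gas phase that comes to -0.1 kcal/mol. It also shows a reaction energy in electronic energy between the separate, relaxed molecules of the two sides at ωB97M-V/def2-TZVP//B3LYP-D3(BJ)/def2-SVP in the gas phase that comes to -2.7 kcal/mol. The blind forecast of 4.0 kcal/mol for the reaction energy in electronic energy between the separate, relaxed molecules of the two sides at ωB97M-V/def2-TZVP//B3LYP-D3(BJ)/def2-SVP in the gas phase lies 6.7 kcal/mol over the calculated value.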